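What happens to the atoms in this step, and how high is its barrier?

Look at the drawing and at the groups on its reacting atoms: `CC[C:3]#[N+:7][N-:2]C.C[N:4]=[CH2:5]>>CC[C:3]1=[N:7][N:2](C)[CH2:5][N:4]1C`.

The step drawn here, read from left to right, is a 1,3-dipolar cycloaddition of a nitrile imine to an imine.

The nitrile imine carries an ethyl group on C3, and C3 is triple-bonded to N7, which bears the positive formal charge. N7 is joined to N2, which bears the negative formal charge and a methyl group. The imine carries a methyl group on N4, and N4 is double-bonded to C5, a methylene end. Two bonds form: C3-N4 links the ethyl-bearing carbon to the imine nitrogen, and N2-C5 links the methyl-bearing nitrogen to the methylene carbon. C3-N7 drops to a double bond, and N4-C5 drops to a single bond. The product has a ring of five atoms, and its N7 and N2 bear no formal charge.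

One level serves throughout, B3LYP-D3(BJ)/def2-SVP, and the energies are electronic; every barrier is taken from the separated molecules; the structures are the gas-phase ones throughout, and a solvent model is laid on them in single-point calculations. This step's barrier stands at 4.8 kcal/mol in a conductor-like polarizable continuum model of acetonitrile and at 4.2 kcal/mol in the SMD (solvation model based on density) continuum model of acetonitrile: the change of model shifts the barrier by -0.6 kcal/mol. Looking at all 38 counted steps of this class, eight of ten shifts lie from -1.5 kcal/mol to -0.3 kcal/mol, around a median of -0.9 kcal/mol; this step, itself counted, lies within that span. Where a further step of this class comes in, the class's rule gives that step's barrier in the SMD model of acetonitrile as the one in the conductor-like model of acetonitrile less 0.9 kcal/mol, in most cases within 0.6 kcal/mol, the span's greatest distance from the median; the margin tells how well the one model's barrier can stand in for the other's, nothing on either model's accuracy; with 0.6 kcal/mol of margin on 0.9 kcal/mol, eight cases of ten share the sign of the shift, while its size runs from -1.5 kcal/mol to -0.3 kcal/mol. Carried out on this step, the rule gives 4.8 kcal/mol less 0.9 kcal/mol, that is 3.9 kcal/mol; the barrier computed in the SMD model of acetonitrile is 4.2 kcal/mol, and that leaves 0.3 kcal/mol, inside the margin; had nothing been taken off, 0.6 kcal/mol would lie between the two.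

How often such an estimate holds was counted on some computed cases of the class; for further cases it may hold less often.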